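`CC(C)(C)NC(=O)C(=O)Nc1c[c:7]([O:2]C)[c:9](-[c:4]2[c:1]([CH3:6])nc[o:5]2)[cH:8]c1`

We start with the one bond that turns: C9-C4 in compound P, `CC(C)(C)NC(=O)C(=O)Nc1c[c:7]([O:2]C)[c:9](-[c:4]2[c:1]([CH3:6])nc[o:5]2)[cH:8]c1`, joins a benzene ring to an oxazole. In compound Q, `COc1cc[c:11]([O:15]C)[c:13](-[n:17]2[c:10]([CH3:12])c(C(=O)Nc3cc(Oc4cccc5c4C(=O)N([C@H]4CCC(=O)NC4=O)C5=O)cc(C(C)(C)C)c3)n[n:16]2)[cH:14]1`, the turning bond is N17-C13, and it joins a benzene ring to a triazole through a ring nitrogen. Each shows a turn around the bond between two aromatic rings, through the flat form. On the board we look straight down each bond, with the six-membered ring in front and the five-membered ring behind. Both front rings carry a methoxy group on one flank of the bond and a ring hydrogen on the other, and both back rings carry a methyl group on one flank. What differs at the axis is the back atom: carbon in compound P, nitrogen in compound Q. The back ring of compound P holds one oxygen and one nitrogen, while the back ring of compound Q holds three nitrogens in a row. The neural network potential OrbMol v2 produced both energies and geometries. We take compound P first, and we note that its oxalamide nitrogen sits on the ring carbon opposite C9. Of the four atoms beside the axis of compound P, C1 bears a methyl group, O5 is bare, C7 bears a methoxy group and C8 bears a hydrogen. Going through the plane brings C7 of compound P past O5 and C8 past C1. Now we turn the front ring and follow the angle between the two rings. At the transition state the twist about C9-C4 of compound P comes to 0°; it is about 55° at the start and about 55° at the end. At the saddle point the torsion C7-C9-C4-C1 of compound P comes to 180°. Which contacts tighten on the way through? Where C7 of compound P passes O5, O2···O5 closes to 2.57 Å in the transition state. At the saddle point, where C8 of compound P meets C1, H8···H6 is down to 2.19 Å. Next we ask how the frame around the axis responds. C9-C4 of compound P keeps the value 1.46 Å from start to end. The angle C8-C9-C4 of compound P is 120° at the start, 119° at the saddle and 120° at the end. The potential was built to copy ωB97M-V in def2-TZVPD. We redraw the same sketch for compound Q, whose front ring carries a further methoxy group on the carbon beside C14, and whose back ring carries an amide on the carbon beside C10. Of the four atoms beside the axis of compound Q, N16 is bare, C10 bears a methyl group, C14 bears a hydrogen and C11 bears a methoxy group. At the saddle point C10 of compound Q faces C14 and N16 faces C11. Again we turn the front ring through the plane. The twist of one ring against the other of compound Q is about 60° at the start, 0° in the transition state and about 65° at the end. The dihedral angle C10-N17-C13-C11 of compound Q measures -179° at the transition state. Which atoms meet on each edge of this ring pair? On the edge where C10 of compound Q faces C14, the closest contact at the saddle point is H12···H14 at 2.00 Å. Where N16 of compound Q passes C11, N16···O15 closes to 2.55 Å in the transition structure. We check the frame here too. At the start N17-C13 of compound Q is 1.42 Å, at the transition state 1.44 Å, at the end 1.42 Å. The angle N17-C13-C14 of compound Q moves from 119° through 118° in the transition structure to 118°. With both geometries on the board, we turn to the energies. Barriers count from the starting form, as gas-phase electronic energy. We write down a climb of 3.2 kcal/mol to the saddle point for compound P and a barrier of 13.0 kcal/mol for compound Q. Each barrier comes from one starting conformer only. The end of compound P lies at 0.0 kcal/mol against the start, which counts as level. End minus start of compound Q is 0.5 kcal/mol, too little to call one the lower. The barrier of compound Q is 9.8 kcal/mol higher than that of compound P. Away from the axis, compound P ends in an oxalamide capped by a tert-butyl group, whereas the amide of compound Q leads to a second benzene ring, which holds a tert-butyl group and an ether link to a phthalimide with a glutarimide on its nitrogen. These molecules differ in more than the groups beside the axis. We underline the two saddle points on the board and put down the pen. One way over the top was located per molecule, and others may exist.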